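The forecaster's first thought on seeing `O=[c:3]1[o:8][c:6](-c2cccc(C(F)(F)F)c2)[n:9][s:5]1>>O=[C:3]=[O:8].FC(F)(F)c1cccc([C:6]#[N+:9][S-:5])c1` was that the ring should need considerable heating to fragment. The step drawn here, read from left to right, is a loss of carbon dioxide from a 1,3,4-oxathiazol-2-one to a nitrile sulfide.

Reading the drawing for my own notes: the ring has five atoms, S5, C3, O8, C6 and N9. C3 carries the exocyclic oxygen. C6 carries the aryl ring, and the trifluoromethyl group sits meta on that ring. Two bonds break, C6-O8 and S5-C3. Carbon dioxide leaves with C3 and O8, while C6, N9 and S5 stay joined in the nitrile sulfide.

The forecaster reasoned that carbon dioxide would be an exceedingly stable fragment to lose. It thought the nitrile sulfide would be a high-energy dipole, and it argued that this partner would hold the barrier up. The forecaster judged that the trifluoromethyl group would be too remote to matter much. On geometry, the forecaster assumed that S5-C3 would be the weaker and longer of the two breaking bonds. It expected that bond to take the greater stretch, and it expected a clear stretch in C6-O8 as well. The forecaster pictured both bonds as partly broken at the saddle point, and it concluded that the transition state would be central.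

Now the calculation. The level is B3LYP-D3(BJ)/def2-TZVP//B3LYP-D3(BJ)/def2-SVP in the gas phase and the energies are given in free energy (low modes after Grimme, 1 M), unless something else is named; a barrier is counted from the reactant at its lowest located minimum.

Height comes next. The step has to clear a barrier in free energy (low modes after Grimme, 1 M) above the reactant at its lowest located minimum at B3LYP-D3(BJ)/def2-TZVP//B3LYP-D3(BJ)/def2-SVP in the gas phase that comes to 31.6 kcal/mol. The blind forecast of 31.0 kcal/mol for the barrier in free energy (low modes after Grimme, 1 M) above the reactant at its lowest located minimum at B3LYP-D3(BJ)/def2-TZVP//B3LYP-D3(BJ)/def2-SVP in the gas phase lies 0.6 kcal/mol under the calculated value and counts as a hit. For the step as a whole, the calculation lands on a reaction energy in free energy (low modes after Grimme, 1 M) between the separate, relaxed molecules of the two sides at B3LYP-D3(BJ)/def2-TZVP//B3LYP-D3(BJ)/def2-SVP in the gas phase that comes to -0.5 kcal/mol.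

On to the saddle point itself, which has a single imaginary frequency of 421i cm-1. Along the reaction coordinate, the path runs in one stage. C6-O8 makes up 58% of the stretching of the two breaking bonds in the imaginary mode, and S5-C3 makes up 42% of the stretching of the two breaking bonds in the imaginary mode.

Take the carbon-oxygen ring bond, which goes from a C6-O8 distance of 1.36 Å at the reactant end of the path to a C6-O8 distance of 2.04 Å at the transition state. The forecast of 1.85 Å for C6-O8 is 0.19 Å shorter than the calculated value. The sulfur-carbon ring bond runs from an S5-C3 distance of 1.79 Å at the reactant end of the path to an S5-C3 distance of 2.22 Å at the transition state. The forecast of 2.35 Å for S5-C3 is 0.13 Å longer than the calculated value and counts as a hit. But the guess that S5-C3 would take the greater stretch does not hold: C6-O8 lengthens more.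

Distances are one measure, and electron counts give another. The charges are IAO charges and the bond orders are of Wiberg's kind, in the IAO basis, at B3LYP-D3(BJ)/def2-SVP. The breaking bonds carry a bond order of 0.28 for C6-O8 at the transition state and a bond order of 0.50 for S5-C3. Inside the two fragments, the optimised structure has a bond order of 2.22 for C6-N9 and a bond order of 1.55 for C3-O8.

Charges are worth noting in pairs, each atom at both points. Sulfur pairs S5 with a charge of 0.36 e at the reactant end of the path with S5 with a charge of 0.11 e at the transition state. The ring oxygen pairs O8 with a charge of -0.30 e at the reactant end of the path with O8 with a charge of -0.43 e at the transition state. The carbon leaving as carbon dioxide pairs C3 with a charge of 0.37 e at the reactant end of the path with C3 with a charge of 0.52 e at the transition state.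

Last question: where on the path does the saddle point stand? C6-O8 has covered 73% of the way to its product bond order, and S5-C3 has covered 52% of the way to its product bond order. The two breaking bonds have made 63% of their change in bond order on average. C6-O8 is further along than S5-C3 at the transition state. The blind forecast that the transition state would be central does not hold: this is a late transition state. On the same geometries the more reliable ωB97M-V/def2-TZVP puts this step's barrier 8.5 kcal/mol higher than B3LYP-D3(BJ)/def2-TZVP does. ωB97M-V/def2-TZVP also gives this step a reaction energy of +10.1 kcal/mol in free energy. In free energy the step is therefore uphill, not downhill.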